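The forecaster could see the structures and the bonds that change, and no calculated number reached it. The reaction as drawn is `[BH3-:6][NH3+:1].N#Cc1ccc([C:9](C2CC2)=[O:4])cc1>>[BH2:6][NH2:1].N#Cc1ccc([C@@H:9](C2CC2)[OH:4])cc1`. As drawn, from left to right, this step is a transfer of two hydrogens from an amine borane to a carbonyl group. Partner A is `[BH3-:6][NH3+:1]`, which bears N1, H6, B6 and H1, and partner B is `N#Cc1ccc([C:9](=[O:4])C2CC2)cc1`, which bears O4 and C9. In partner A, B6 is bonded to N1, and each of these atoms carries three hydrogens, among them H6 on B6 and H1 on N1. In partner B, C9 is double-bonded to O4 and carries a cyclopropyl ring and a benzene ring with a cyano group para to C9. As drawn, H6 passes from B6 to C9 and H1 passes from N1 to O4. The B6-H6 and H1-N1 bonds break, the H6-C9 and H1-O4 bonds form, and C9-O4 drops to a single bond.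

The forecaster reasoned that the hydrogen on boron was hydridic and the carbonyl carbon electrophilic. The forecaster argued that the hydrogen on nitrogen was protic and the carbonyl oxygen basic. The two transfers were expected to reinforce one another. The forecaster reasoned that the cyano group would make C9 a better hydride acceptor and so lower the barrier. The cyclopropyl group was expected to donate into the carbonyl group and push the barrier up. The forecaster judged that a ketone would react more slowly than an aldehyde. The forecaster weighed these effects and guessed a value for the barrier above the complex.

The forecaster expected the motion of H6 to run ahead of the motion of H1. The forecaster reasoned that the proton would need to follow only once negative charge had built up on O4. The B6-H6 bond should therefore be stretched considerably at the transition state, while the H1-N1 bond should lengthen only modestly. The forecaster guessed a distance for each of these two bonds on that picture. The forecaster concluded that the transition state would sit midway between the complex and the product.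

For the energies, what follows is electronic energy with zero-point energy at ωB97M-V/def2-TZVP on geometries from B3LYP-D3(BJ)/def2-SVP in the gas phase wherever nothing else is named, with each barrier counted from the complex of the two partners. A first figure is a 2.2 kcal/mol barrier in electronic energy above the separated molecules at B3LYP-D3(BJ)/def2-SVP in the gas phase. The figure at the centre of the question is a 14.9 kcal/mol barrier in electronic energy with zero-point energy above the complex of the two partners at ωB97M-V/def2-TZVP//B3LYP-D3(BJ)/def2-SVP in the gas phase. The blind forecast of 24.0 kcal/mol for the barrier in electronic energy with zero-point energy above the complex of the two partners at ωB97M-V/def2-TZVP//B3LYP-D3(BJ)/def2-SVP in the gas phase lies 9.1 kcal/mol over the calculated value. The whole step carries a reaction energy in electronic energy with zero-point energy between the minima at the two ends of the path at ωB97M-V/def2-TZVP//B3LYP-D3(BJ)/def2-SVP in the gas phase that comes to -12.0 kcal/mol. On the cost of deformation, the electronic distortion energy of partner A at B3LYP-D3(BJ)/def2-SVP in the gas phase, 21.9 kcal/mol, is larger than that of partner B, 16.1 kcal/mol. Opposite this stands an electronic interaction energy of -35.9 kcal/mol between the two distorted partners at the transition state at B3LYP-D3(BJ)/def2-SVP in the gas phase.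

The saddle point carries a single imaginary frequency of 809i cm-1, and the path runs in one stage. At the boron end, the path opens with a B6-H6 distance of 1.23 Å at the reactant end of the path and passes through a B6-H6 distance of 1.37 Å at the transition state. The forecast of 1.40 Å for B6-H6 is 0.03 Å longer than the calculated value and counts as a hit. On the nitrogen side, the corresponding pair is an H1-N1 distance of 1.03 Å at the reactant end of the path and an H1-N1 distance of 1.16 Å at the transition state. The forecast of 1.15 Å for H1-N1 is 0.01 Å shorter than the calculated value and counts as a hit. The forming bonds show an H1-O4 distance of 1.34 Å and an H6-C9 distance of 1.39 Å. The finished alcohol has an H1-O4 distance of 0.97 Å at the product end of the path and an H6-C9 distance of 1.11 Å.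

For the electronic picture, the charges are IAO charges and the bond orders are of Wiberg's kind, in the IAO basis, at B3LYP-D3(BJ)/def2-SVP. Charge passes between the two molecules: partner A has given up 0.27 e of charge at the transition state, and partner B has taken up 0.27 e of charge at the transition state. At boron, the calculation has B6 with a charge of -0.35 e at the reactant end of the path and B6 with a charge of -0.16 e at the transition state. Among the breaking bonds, the bond order of H1-N1 at the transition state, 0.58, is larger than that of B6-H6, 0.51. Among the forming bonds, the bond order of H6-C9 at the transition state, 0.41, is larger than that of H1-O4, 0.31. How far each has come is the next question. H1-N1 has covered 31% of the way to its product bond order at the transition state, and B6-H6 has covered 48% of the way to its product bond order. On the side of the alcohol, H1-O4 has covered 32% of the way to its product bond order, and H6-C9 has covered 45% of the way to its product bond order. On average the four forming and breaking bonds stand at 39% of their change in bond order. The blind forecast that the transition state would be central does not hold: the saddle point is early.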